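Question: for the addition of `CC(=O)[C:8]#[N+:7][O-:4]` to `[CH2:6]=[CH:1][Se]C`, which gives `C[Se][C@@H]1CC(C(C)=O)=NO1`, how high is the barrier, how long are the two new bonds at the saddle point, and where on the path does the saddle point lie?

The forecaster thought at once of a dipolar cycloaddition in which both new bonds would be made in one event but unevenly. It reasoned that the acetyl group next to C8 should pull electron density out of the three-atom unit and that C8 should become its electrophilic end. The selenium lone pair was expected to feed into the alkene, so that the unsubstituted carbon C6 should be the nucleophilic end. The forecaster judged that the drawn connectivity would bring these two ends together, and it expected a barrier below that of a pair lacking such help. The forecaster argued that the free energy of two gas-phase molecules meeting should carry an added entropic cost, and its guessed barrier would include that cost. The forecaster reasoned that the carbon-carbon contact would carry the charge transfer, so it expected this bond to be the shorter of the two at the saddle point. The oxygen end was expected to trail and to stay at a longer distance from the selenium-bearing carbon. With one bond still unmade and the polarity matched, the saddle point should lie on the early side.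

Now to the structures as drawn. As to the names, partner A is `CC(=O)[C:8]#[N+:7][O-:4]`, which bears O4, N7 and C8, and partner B is `[CH2:6]=[CH:1][Se]C`, which bears C1 and C6. C8-C6 forms and O4-C1 forms, and this closes a ring of five atoms in the product: C1, O4, N7, C8 and C6. The methylselanyl group stays on C1 and the acetyl group stays on C8. The triple bond drawn for C8-N7 drops to a double bond, and the double bond drawn for C6-C1 drops to a single bond.

The geometry comes next. At the optimised saddle point the reacting atoms form a ring of five atoms, and the structure has a single imaginary frequency of 326i cm-1. The carbon-carbon contact is found as C8-C6 at 2.19 Å at the transition state. On this distance, the forecast of 2.15 Å for C8-C6 is 0.04 Å shorter than the calculated value and counts as a hit. The carbon-oxygen contact is found as O4-C1 at 2.78 Å. The forecast of 2.50 Å for O4-C1 is 0.28 Å shorter than the calculated value. For scale, the finished ring has C8-C6 at 1.51 Å at the product end of the path and O4-C1 at 1.45 Å.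

How far have the bonds changed at that point? A convention is needed here: by bond order is meant the Wiberg bond order in the IAO basis, by charge the IAO charge, at B3LYP-D3(BJ)/def2-SVP. In these terms C8-C6 has covered 27% of the way to its product bond order at the transition state, and O4-C1 has covered 13% of the way to its product bond order. The computed average is that on average the two forming bonds stand at 20% of their change in bond order. The bonds inside the two molecules show a C8-N7 bond order of 2.05, a C6-C1 bond order of 1.68 and an N7-O4 bond order of 1.45. Regarding the place of the saddle point on the path, the blind forecast that the transition state would be early holds: the transition state is early. The charge moved between the molecules is also available: partner A has taken up 0.11 e of charge at the transition state.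

The energies remain. Their convention is this: the level is M06-2X/def2-TZVP//B3LYP-D3(BJ)/def2-SVP in the gas phase and the energies are given in free energy (harmonic, 1 atm), unless something else is named; a barrier is counted from the separated molecules. The product side is reached with a -33.9 kcal/mol reaction energy in free energy (harmonic, 1 atm) between the separate, relaxed molecules of the two sides at M06-2X/def2-TZVP//B3LYP-D3(BJ)/def2-SVP in the gas phase. Splitting the electronic barrier into its parts, the 13.5 kcal/mol of electronic energy to distort partner A, the 3.6 kcal/mol of electronic energy to distort partner B and the electronic interaction energy of -14.0 kcal/mol between them add up to the barrier of 3.1 kcal/mol in electronic energy above the separated molecules at B3LYP-D3(BJ)/def2-SVP in the gas phase. The quantity that the question asks for is a barrier in free energy (harmonic, 1 atm) above the separated molecules at M06-2X/def2-TZVP//B3LYP-D3(BJ)/def2-SVP in the gas phase that comes to 22.4 kcal/mol. Set against it, the blind forecast of 20.0 kcal/mol for the barrier in free energy (harmonic, 1 atm) above the separated molecules at M06-2X/def2-TZVP//B3LYP-D3(BJ)/def2-SVP in the gas phase lies 2.4 kcal/mol under the calculated value.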